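In `C[S:9][O:2][C:3]1([C:7]#[C:5]C2CC2)CCC1>>C[S@@:9](=[O:2])[C:5](C1CC1)=[C:7]=[C:3]1CCC1` one bond has to be made, C5-S9, and one has to be broken, C3-O2. The step drawn here, read from left to right, is a [2,3]-sigmatropic rearrangement of a propargylic sulfenate to an allenyl sulfoxide. The reactant has a methyl group on S9, and S9 is joined by a single bond to O2. O2 in turn sits on C3, a carbon of a four-membered ring, and C3 also carries the alkyne. That alkyne is the triple bond C5-C7: C7 is attached to C3, and C5 carries a cyclopropyl group. S9 and C5 share no bond in the reactant, and O2, C3 and C7 lie between them. At the saddle point the reacting atoms form a ring of five atoms. In the product, S9 bears the methyl group, C5 and O2, and O2-S9 rises to a double bond. C7-C3 rises to a double bond as well, and C5-C7 is now a double bond. C7 is the middle carbon of an allene, with the four-membered ring at one end and, on C5, the cyclopropyl group and the sulfur. On geometries from B3LYP-D3(BJ)/def2-SVP throughout: electronic energies in the gas phase, with barriers from the reactant at its lowest located minimum. 24.8 kcal/mol at B3LYP/def2-SVP, 22.7 kcal/mol at B3LYP-D3(BJ)/def2-SVP: this step's barrier moves by -2.1 kcal/mol between the two. Over 138 steps of the class, computed alike, that change has a median of -2.6 kcal/mol; its middle eight tenths run from -3.9 kcal/mol to -0.5 kcal/mol: this step lies inside that span. The barrier at B3LYP-D3(BJ)/def2-SVP of a next step computed alike is estimated by its barrier at B3LYP/def2-SVP with the class's median added, give or take 2.1 kcal/mol: eight of ten or more of the counted steps lay inside. With no median added, this step's two barriers, 24.8 kcal/mol and 22.7 kcal/mol, are 2.1 kcal/mol apart; the sum with the median, 22.2 kcal/mol, is 0.5 kcal/mol off, within the allowance. This step is not among the 138 steps counted.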